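The bonds to be made and broken are read from the reaction as drawn: `O=[C:3]=[CH:4]/[CH:2]=[C:6](/OC(F)(F)F)[CH:9]=[CH2:8]>>O=[C:3]1[CH2:8][CH:9]=[C:6](OC(F)(F)F)[CH:2]=[CH:4]1`. C3-C8 forms, and it is the one new bond. C3-C4, C2-C6 and C9-C8 each drop to a single bond. C4-C2 and C6-C9 each rise to a double bond. No bond breaks outright, so the open chain simply becomes a ring. The step drawn here, read from left to right, is a six-electron ring closure of a dienylketene to a cyclohexa-2,4-dienone.

What is open can be put as three questions. How high does the saddle point between these two structures stand? How far does that height depend on the kind of energy quoted? And from which minimum does the count begin?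

An answer needs a stated convention: the level is ωB97M-V/def2-TZVP//B3LYP-D3(BJ)/def2-SVP in the gas phase and the energies are given in electronic energy, unless something else is named; a barrier is counted from the reactant at its lowest located minimum. In the bare electronic energy, the saddle point stands at a barrier of 14.3 kcal/mol in electronic energy above the reactant at its lowest located minimum at ωB97M-V/def2-TZVP//B3LYP-D3(BJ)/def2-SVP in the gas phase. Next in line is the zero-point correction, and with it the calculation reaches a barrier of 14.1 kcal/mol in electronic energy with zero-point energy above the reactant at its lowest located minimum at ωB97M-V/def2-TZVP//B3LYP-D3(BJ)/def2-SVP in the gas phase.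

The enthalpy of activation is the difference in enthalpy between the transition state and the reactant, with the thermal terms of vibration, rotation and translation included beside the zero-point energy. For this step the enthalpy comes to a barrier of 13.3 kcal/mol in enthalpy above the reactant at its lowest located minimum at ωB97M-V/def2-TZVP//B3LYP-D3(BJ)/def2-SVP in the gas phase.

Free energy is the next kind, and its harmonic form gives a barrier of 15.2 kcal/mol in free energy (harmonic, 1 atm) above the reactant at its lowest located minimum at ωB97M-V/def2-TZVP//B3LYP-D3(BJ)/def2-SVP in the gas phase. Moving that harmonic figure to the other standard state yields a barrier of 15.2 kcal/mol in free energy (harmonic, 1 M) above the reactant at its lowest located minimum at ωB97M-V/def2-TZVP//B3LYP-D3(BJ)/def2-SVP in the gas phase. The treatment of the low modes is the remaining choice, and the Grimme form gives a barrier of 15.1 kcal/mol in free energy (low modes after Grimme, 1 atm) above the reactant at its lowest located minimum at ωB97M-V/def2-TZVP//B3LYP-D3(BJ)/def2-SVP in the gas phase. Its counterpart in the other standard state is a barrier of 15.1 kcal/mol in free energy (low modes after Grimme, 1 M) above the reactant at its lowest located minimum at ωB97M-V/def2-TZVP//B3LYP-D3(BJ)/def2-SVP in the gas phase. One shift belongs beside these barriers. Going from electronic energy to free energy (low modes after Grimme, 1 M) at B3LYP-D3(BJ)/def2-SVP in the gas phase moves the barrier, counted from the reactant at its lowest located minimum, by 0.8 kcal/mol, which counts as about the same.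

The starting point of the count is the last question. All the figures so far begin at the reactant in its lowest minimum. The path through the saddle point has a minimum of its own at the reactant end, and that minimum is a second starting point. Counted from there, the electronic energy of the saddle point stands at a barrier of 10.8 kcal/mol in electronic energy above the minimum at the reactant end of the path at ωB97M-V/def2-TZVP//B3LYP-D3(BJ)/def2-SVP in the gas phase.

Where the step leads remains. The step has a -28.4 kcal/mol reaction energy in electronic energy between the minima at the two ends of the path at B3LYP-D3(BJ)/def2-SVP in the gas phase. The same step has a -29.1 kcal/mol reaction energy in electronic energy between the minima at the two ends of the path at ωB97M-V/def2-TZVP//B3LYP-D3(BJ)/def2-SVP in the gas phase.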